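`C/[N:6]=[N+:2](\C)[N-:3]C(=O)C(F)(F)F.C/[CH:5]=[CH:1]/CC#N>>C[N:6]1[N:2](C)[N:3](C(=O)C(F)(F)F)[C@@H:5](C)[C@@H:1]1CC#N`

`C/[N:6]=[N+:2](\C)[N-:3]C(=O)C(F)(F)F.CO/[CH:1]=[CH:5]/C>>CO[C@H:1]1[N:6](C)[N:2](C)[N:3](C(=O)C(F)(F)F)[C@@H:5]1C`

The pair shown is made of two reactions of a single class: each time, from left to right as drawn, a 1,3-dipolar cycloaddition of an azimine to an alkene.

Both the cyanomethyl member and the methoxy member start from the same azimine: a chain of three nitrogen atoms, N6, N2 and N3, with a methyl group on N6, a methyl group on N2 and a trifluoroacetyl group on N3. N6 is double-bonded to N2, N2 bears a formal positive charge and N3 a formal negative charge. The partner on each left-hand side is an alkene, with the double bond C1-C5 and a methyl group on C5.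

On each right-hand side stands one molecule, a saturated five-membered ring of three nitrogen atoms and two carbon atoms. Read round the ring, its atoms are N6, N2, N3, C5 and C1. Two bonds are new, N6-C1 and N3-C5, and they tie the ends of the nitrogen chain to the two alkene carbons. N6-N2 drops to a single bond, C1-C5 drops to a single bond, and the formal charges are gone.

The two members differ in one group, and it sits on C1, an atom whose bonds change; that places it next to C5 as well. In the cyanomethyl member, C1 carries a methylene carbon that bears the cyano group, so the cyano group stands one carbon away from C1. In the methoxy member, C1 carries the oxygen of the methoxy group. On the right-hand side the group is still on C1, now a ring carbon bonded to N6 and C5.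

Neither the kind of energy nor the medium changes: each number is an electronic reaction energy in the gas phase; at neither level is a structure relaxed again: reactants and products stand as optimised at B3LYP-D3(BJ)/def2-SVP; right-hand side less left-hand side, taken between the separate, relaxed molecules of the two sides: that is either member's reaction energy; two reaction energies within 1.0 kcal/mol of each other are too close to call; otherwise the more negative one is named as the lower.

At B3LYP-D3(BJ)/def2-SVP the cyanomethyl member shows a reaction energy of -45.8 kcal/mol, the methoxy member one of -45.6 kcal/mol: a difference of 0.2 kcal/mol, too close to call.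

The cyanomethyl member's reaction energy at ωB97M-V/def2-TZVP amounts to -45.8 kcal/mol, the methoxy member's to -46.9 kcal/mol; the two differ by 1.1 kcal/mol, with the methoxy member the lower.

The methoxy member's reaction energy less the cyanomethyl member's equals the energy of an exchange on paper, in which the methoxy member's reaction runs forwards and the cyanomethyl member's backwards.

The step from B3LYP-D3(BJ)/def2-SVP to ωB97M-V/def2-TZVP changes the reaction energy of the cyanomethyl member by 0.0 kcal/mol and that of the methoxy member by -1.3 kcal/mol; the difference reads +0.2 kcal/mol at B3LYP-D3(BJ)/def2-SVP and -1.1 kcal/mol at ωB97M-V/def2-TZVP and so changes by 1.3 kcal/mol.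

Within the class (300 counted pairs from 222 reactions), signs aside, the median is 1.4 kcal/mol for a reaction energy's shift and 0.8 kcal/mol for a difference's change, and 1.4 kcal/mol bounds the change in eight pairs out of ten; a lower member is named at B3LYP-D3(BJ)/def2-SVP in 235 pairs; at ωB97M-V/def2-TZVP that member stays lower in 214, gives way in none, and the call is too close in 21; the pairs counted for the class include this pair.

Looking ahead to the next pair of this class, the difference at B3LYP-D3(BJ)/def2-SVP serves as the estimate at ωB97M-V/def2-TZVP, to within 1.4 kcal/mol eight times out of ten; the lower member stays the lower in 214 of 235 pairs that can be ranked; one reaction energy alone shifts by 1.4 kcal/mol in the median, more than the 0.8 kcal/mol of a difference but short of double; the 1.4 kcal/mol reflects how the differences scatter, not how accurate either level is.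

Carried over unchanged, this pair's difference would be off by 1.3 kcal/mol, within the 1.4 kcal/mol allowed; at B3LYP-D3(BJ)/def2-SVP no lower member can be named, while at ωB97M-V/def2-TZVP the methoxy member lies lower.

How often such an estimate holds was counted on some computed cases of the class; for further cases it may hold less often.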